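In `C[N:1]=[C:2]=[N:3]c1ccoc1.C[C:5](=[O:4])[OH:7]>>C/[N:1]=[C:2](/[NH:3]c1ccoc1)[O:4][C:5](C)=[O:7]`, with N3-H7 and C2-O4 to be made and O7-H7 to be broken, what is each molecule, and what stands at the reacting atoms?

As drawn, from left to right, this step is an addition of a carboxylic acid to a carbodiimide over a ring of six, giving the O-acylisourea.

The left side holds two molecules. The carbodiimide is a chain of three atoms, N1, C2 and N3, joined by two double bonds. N1 carries a methyl group. N3 carries a furan ring, bound through a ring carbon that is not next to the ring oxygen. The acid is acetic acid: C5 carries a methyl group, a double bond to O4 and a single bond to O7, and O7 carries H7. H7 passes from O7 to N3, and O4 attaches to C2. N3-C2 drops to a single bond. O4-C5 drops to a single bond. C5-O7 rises to a double bond. The right side holds one molecule, the O-acylisourea. Its C2 has three neighbours: N1 by a double bond, N3 by a single bond, and O4. N3 is bonded to C2, the former H7 and the furan ring. O4 links C2 to C5, and O7 is the carbonyl oxygen of the acetyl group.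

Electronic energies in the gas phase are used throughout; reaction energies are differences between the separate, relaxed molecules of the two sides; one set of geometries, optimised at B3LYP-D3(BJ)/def2-SVP, serves both levels. At M06-2X/def2-TZVP this step's reaction energy is -16.7 kcal/mol; at ωB97M-V/def2-TZVP it is -17.8 kcal/mol; the shift is -1.1 kcal/mol. In this class, with 49 steps counted, the median shift is -1.0 kcal/mol, with eight of ten between -1.3 kcal/mol and -0.8 kcal/mol; this step, one of those counted, lies inside that span. As to a further step of the class, the class's rule gives that step's reaction energy at ωB97M-V/def2-TZVP as the one at M06-2X/def2-TZVP less 1.0 kcal/mol, usually to within 0.3 kcal/mol, as far as that span reaches from the median; that margin is on the change of level alone. Applied to this step, the rule turns -16.7 kcal/mol into -17.7 kcal/mol (less 1.0 kcal/mol), against -17.8 kcal/mol at ωB97M-V/def2-TZVP, a gap of 0.1 kcal/mol, inside the margin.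

How often such an estimate holds was counted on some computed cases of the class; for further cases it may hold less often.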